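`Nc1co[cH:4][n:1]1`

You have two bonds to look at, N1-H4, which has to be made, and C4-H4, which has to be broken, and you can read them off this reaction: `Nc1co[cH:4][n:1]1>>Nc1c[o+][c-:4][nH:1]1`. Sorted by what happens to the bonds, this step stands with steps that start from one molecule, from two public data sets, recomputed alike, in which likewise a hydrogen-nitrogen bond forms and a carbon-hydrogen bond breaks. For the class it counts which bonds change and which of them share an atom, nothing else in the molecule; no member has more than 9 non-hydrogen atoms.

What is the reactant? Look at `Nc1co[cH:4][n:1]1` and you find a five-membered ring of three carbons, one oxygen and one nitrogen, with an amino group on the ring carbon next to N1. Where are the reacting atoms? C4 stands between the ring oxygen and N1, and H4 is the one atom it bears outside the ring. N1 is bonded to C4 and to the carbon with the amino group, and it carries no hydrogen in the reactant. The remaining ring carbon, between the oxygen and the carbon with the amino group, carries a hydrogen of its own. Notice that C4 and N1 are direct neighbours: H4 has to pass from one ring atom to the atom right beside it. And what is new in the product, `Nc1c[o+][c-:4][nH:1]1`? N1 now bears the former H4 through the new bond N1-H4, while C4 bears no hydrogen and has a formal negative charge, and the ring oxygen beside it has a formal positive charge.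

Electronic energies in the gas phase, barriers from the minimum at the reactant end of the path; both levels on geometries from B3LYP-D3(BJ)/def2-SVP. The barrier of this step: 76.2 kcal/mol at B3LYP/def2-SVP; 76.0 kcal/mol at B3LYP-D3(BJ)/def2-SVP; the move, -0.2 kcal/mol. Eight of ten of the 223 steps of its class computed alike show a move between -0.6 kcal/mol and +0.2 kcal/mol, with a median of -0.2 kcal/mol: this step lies inside that span. In the median the class hardly moves, by -0.2 kcal/mol: what matters is the allowance; take the barrier at B3LYP/def2-SVP of a next step computed alike and add the median of its class; the barrier at B3LYP-D3(BJ)/def2-SVP should lie within 0.4 kcal/mol of that: in the class itself that held for eight of ten or more of the steps. This step's own barriers, 76.2 kcal/mol at B3LYP/def2-SVP and 76.0 kcal/mol at B3LYP-D3(BJ)/def2-SVP, differ by 0.2 kcal/mol; once the median is added the distance is 0.0 kcal/mol (the sum: 76.0 kcal/mol): within the allowance. The 223 steps counted include this step.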